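Which bonds have to be made here, and which have to give way? Here is the reaction as drawn, with labels on the reacting atoms: `C1CC1[C:8]#[N+:9][O-:4].C1[CH:5]=[CH:2]1>>C1CC1[C:8]1=[N:9][O:4][C@H:2]2C[C@@H:5]12`. Two bonds form: C8-C5 and O4-C2. C8-N9 drops to a double bond, and C5-C2 drops to a single bond. No bond breaks outright.

What are the two partners? On the left stands `[O-:4][N+:9]#[C:8]C1CC1`, a nitrile oxide: C8 carries a cyclopropyl group and is triply bonded to N9, N9 bears the formal plus charge, and O4, attached to N9, bears the formal minus charge. The other partner is `[CH:2]1=[CH:5]C1`, cyclopropene, a three-membered ring whose alkene carbons are C5 and C2, with one methylene closing the ring between them.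

Which end meets which? C8 bonds to C5, and O4 bonds to C2. Now walk around the product, `C1CC1[C:8]1=[N:9][O:4][C@H:2]2C[C@@H:5]12`. Start at C8, go to N9 along the double bond, on to O4, on to C2, across to C5 and back to C8: you have walked a five-membered ring. The methylene still bridges C2 and C5. The three-membered ring shares the C5-C2 edge with the five-membered ring.

Count the bonds at C8 for yourself. On the left you find three to N9 and one to the cyclopropyl group; on the right you find two to N9, one to C5 and one to the cyclopropyl group. What about C2? On the left it has a double bond to C5, a bond to the methylene and a hydrogen; on the right it has a single bond to C5, the methylene, the hydrogen and the new bond to O4.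

And the saddle point between these structures? There the reacting atoms form a ring of five atoms. How high is that saddle point?

Each number in a solvent rests on single points at the gas-phase geometries, in electronic energy at B3LYP-D3(BJ)/def2-SVP, and is set against the gas phase; the barrier is counted from the complex of the two partners; up to 0.5 kcal/mol counts as about the same. The calculation gives a barrier of 9.6 kcal/mol in the gas phase. Acetonitrile raises the barrier by 0.9 kcal/mol in the conductor-like model and raises it by 1.0 kcal/mol in SMD. Toluene raises the barrier by 0.5 kcal/mol in the conductor-like model and raises it by 0.9 kcal/mol in SMD: the first counts as about the same as in the gas phase. In the conductor-like model the barrier comes out about the same in acetonitrile and in toluene: 0.4 kcal/mol apart. By charge is meant the IAO charge. The labelled atoms are C8, N9 and O4 of the nitrile oxide and C5 and C2 of the cyclopropene; at them C8-C5 and O4-C2 form, C8-N9 drops to a double bond and C5-C2 drops to a single bond. At the transition state the labelled atoms bear 0.11 e less charge, signs aside, than at the reactant end of the path. Of every 100 steps computed alike whose labelled atoms bear over 0.10 e less charge, signs aside, at the transition state, acetonitrile in the conductor-like model lowers the barrier in 31, leaves it about the same in 36 and raises it in 33: this step is one of the 33 with the higher barrier; in SMD acetonitrile raises this step's barrier.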